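What actually changes in this molecule when it gives off dinitrogen, and how large is its barrier?

Let us begin with the groups at the reacting atoms, in the reaction as drawn: `COC(=O)O[C@@H:1](C)[C:9](=O)[CH:5]=[N+:7]=[N-:6]>>COC(=O)O[C@@H:1](C)[CH:5]=[C:9]=O.[N:7]#[N:6]`.

The step drawn here, read from left to right, is a Wolff rearrangement.

Take the left side atom by atom. C1 carries a hydrogen, a methyl group and an oxygen, and that oxygen belongs to a methyl carbonate group. C1 is also bonded to C9. C9 is a carbonyl carbon: it has a double bond to its oxygen and a single bond to each of its two carbon neighbours, C1 and C5. C5 carries one hydrogen and a double bond to N7. N7 is drawn with a formal positive charge and N6, at the end of the chain, with a formal negative charge, and a double bond joins the two. C5, N7 and N6 form a diazo group, and the reactant is a diazo ketone, with the diazo carbon on one side of the carbonyl carbon and the oxygen-bearing carbon C1 on the other.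

Now compare the two sides of the arrow. Two bonds break: C5-N7 and C1-C9. One new bond forms, C1-C5. C9-C5 rises to a double bond, and N7-N6 rises to a triple bond. The methyl group and the methyl carbonate group on C1 take part in none of these changes.

On the right stand two molecules. `COC(=O)O[C@@H:1](C)[CH:5]=[C:9]=O` is a ketene: C5 now bears C1, its hydrogen and a double bond to C9, and C9 bears two double bonds, one to C5 and one to its oxygen. `N#N` is dinitrogen, which carries no formal charges.

B3LYP-D3(BJ)/def2-SVP for energies, geometries and harmonic frequencies alike, an ideal gas at 298.15 K and 1 atm; in this class one molecule passes through the saddle point, and barriers count from the reactant at its lowest located minimum.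

A Gibbs free energy of activation adds to the electronic barrier the changes in zero-point energy, thermal enthalpy and, times minus the temperature, entropy.

In electronic energy 44.7 kcal/mol, in free energy 41.1 kcal/mol: this reaction's correction comes to -3.6 kcal/mol.

By itself the entropy term is -0.8 kcal/mol: on one molecule's way to the saddle point, translation and nearly all rotation stay as they were.

104 reactions counted for the class: a median correction of -4.9 kcal/mol, four in five between -5.6 kcal/mol and -3.6 kcal/mol; here it lies at the upper end of that range.

Taking 4.9 kcal/mol off the electronic barrier of each of these reactions gave the one in free energy to within 1.3 kcal/mol in at least four cases in five: the margin to keep.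

Here: 39.8 kcal/mol with the median correction, 41.1 kcal/mol by the calculation: 1.3 kcal/mol apart, inside the margin. With the geometries unchanged, a better level, ωB97M-V/def2-TZVP, gives this step an electronic barrier of 36.2 kcal/mol.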